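The forecaster could see the drawn structures, the list of bonds that change, and the method to be used; it could see no energy, no length and no bond order. The reactant is `C[O:9][CH:7]1[O:2][C:3]1(C)O`, a three-membered ring made of C7, O2 and C3. C7 carries the methoxy oxygen O9, and C3 carries a methyl group and a hydroxyl group. The product is `C[O:9][C:3](C)(O)[CH:7]=[O:2]`, an open chain. Set side by side, the two drawings show what has to change: C3-O2 breaks, C7-O9 breaks, C3-O9 forms, and C7-O2 rises to a double bond. The methoxy group has changed carbons, and C7 is an aldehyde carbon in the product.

The forecaster reasoned that the methyl and hydroxyl groups on C3 would support positive character there as the ring bond to O2 lengthens. It thought that O9 could then use a lone pair to bridge the two neighbouring carbons. The forecaster pictured a charge-separated bridged arrangement with no solvent to support it, and it expected the barrier to be set by that cost. For the geometry, the forecaster expected O9 to sit roughly between C7 and C3. It guessed that the breaking bond to C7 would be a little shorter than the forming bond to C3, since the energy released should pull the saddle point slightly toward the reactant side. The forecaster judged that pull too weak to change the label, and its guess was a central transition state.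

The RGD1 data set gives the saddle point and the energies: electronic energies at B3LYP-D3/TZVP in the gas phase, each side as the set optimised it. Ours, on the set's geometries, are the bond orders (Wiberg, IAO basis) and the IAO charges, at B3LYP-D3(BJ)/def2-SVP. The set assigned the saddle point to this reaction with a trained classifier, and it reports no path followed from it at a DFT level. In the set the step runs the other way round, from the side told here as the product; the barrier at the set's level is counted from the set's own energies of the saddle point and of the side told here as the reactant.

The migrating oxygen comes up at once, since both of its bonds were forecast. The optimised saddle point has a C7-O9 distance of 1.56 Å at the transition state. On that bond, the forecast of 1.85 Å for C7-O9 was 0.29 Å too long. The other side of the bridge shows a C3-O9 distance of 2.21 Å. The forecast of 1.95 Å for C3-O9 was 0.26 Å too short. The ring bond is the third distance to look at, and here C3-O2 at the transition state, 2.31 Å, is longer than C3-O9, 2.21 Å.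

The bond orders describe the same picture in another currency. For O9, the saddle point shows a C7-O9 bond order of 0.68 at the transition state and a C3-O9 bond order of 0.18. For O2, it shows a C3-O2 bond order of 0.19 and a C7-O2 bond order of 1.40. Counted as shares of each bond's change between reactant and product: C3-O2 has made 86% of its change in bond order, while C7-O9 has made 30% of its change in bond order, and C3-O9 has made 16% of its change in bond order. Over all of them, the three forming and breaking bonds have made 44% of their change in bond order on average. As to where that places the saddle point, the blind forecast that the transition state would be central holds: this is a central transition state.

Now the energies. Between the reactant and the product the calculation finds a -17.3 kcal/mol reaction energy. The way back to the ring has a reverse barrier of 49.0 kcal/mol above the product. The forward step, ring to aldehyde, comes with a barrier of 31.6 kcal/mol above the reactant. For this height, the blind forecast of 34.0 kcal/mol for the barrier was 2.4 kcal/mol too high.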